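`O=[c:1]1[o:5][n:9][c:3](-[c:7]2cccc(-c3ccc(F)cc3)c2)[o:2]1`

The five-membered ring runs C1, O5, N9, C3, O2 and back to C1. C1 sits between the two ring oxygens O5 and O2 and carries a carbonyl oxygen outside the ring. C3 sits between N9 and O2 and bears an aryl ring through C7. That aryl ring holds a fluorophenyl group meta to C7.

What does the step do to this ring? As drawn, it reads `O=[c:1]1[o:5][n:9][c:3](-[c:7]2cccc(-c3ccc(F)cc3)c2)[o:2]1>>O=[C:1]=[O:5].Fc1ccc(-c2ccc[c:7]([N:9]=[C:3]=[O:2])c2)cc1`.

As drawn, from left to right, this step is a loss of carbon dioxide from a dioxazolone to an isocyanate (the Lossen type).

C7-C3, N9-O5 and C1-O2 break, and C7-N9 forms. C1 leaves with O5 and its carbonyl oxygen as carbon dioxide. The aryl group moves from C3 to N9, and C3 stays joined to O2.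

What might one foresee from these structures? The forecaster reasoned that the ring opening would be the hard part. It reasoned that the nitrogen would stay short of electrons until the aryl group arrived. It judged that the transition state would lie central in the ring opening. The aryl shift was expected to come behind the barrier, so the path should run in two stages through a single transition state. The forecaster argued that a migrating aryl group would bond to its new centre ahead of leaving the old one, so C7-N9 should change before C7-C3.

From here on the calculation speaks. Barriers are counted from the minimum at the reactant end of the path; unless something else is named they are given in electronic energy, in the gas phase, at B3LYP-D3(BJ)/def2-SVP. Here by bond order is meant the Wiberg bond order in the IAO basis.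

The atoms to watch are C7, N9, O5, C1 and O2. 1% into the stretch of the path in which the bonds change, the electronic energy at B3LYP-D3(BJ)/def2-SVP in the gas phase stands at 10.8 kcal/mol above the minimum at the reactant end of the path; C7-N9 is 2.40 Å long (bond order 0.01), C7-C3 is 1.50 Å long (0.99), N9-O5 is 1.45 Å long (0.95), C1-O2 is 1.49 Å long (0.86).

Where does the transition state lie? The transition state lies at 35% of the stretch of the path in which the bonds change. The blind forecast that the transition state would be central holds: judged by how far the bond changes have come, the transition state is central.

How high is the climb? It comes out as a 42.3 kcal/mol barrier in electronic energy above the minimum at the reactant end of the path at B3LYP-D3(BJ)/def2-SVP in the gas phase. Beside it stands a 45.0 kcal/mol barrier in electronic energy above the minimum at the reactant end of the path at ωB97M-V/def2-TZVP//B3LYP-D3(BJ)/def2-SVP in the gas phase. On the height of the barrier, the blind forecast of 33.0 kcal/mol for the barrier in electronic energy above the minimum at the reactant end of the path at B3LYP-D3(BJ)/def2-SVP in the gas phase came out 9.3 kcal/mol too low.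

Do the bonds change together or one after the other? Along the path C7-N9 lags behind N9-O5, and along the path C7-C3 lags behind C1-O2. For the two bonds at the aryl carbon, C7-N9 reaches half of its change at 58% of the stretch of the path in which the bonds change, and C7-C3 reaches half of its change at 59% of that stretch. Concerning C7, the blind forecast that C7-N9 would change before C7-C3 along the path stays open: the calculation does not settle it.

What shape does the path take as a whole? The forecast that the path would run in two stages does not hold: the path runs in one stage.

Further on, the atoms to look at are again C7 and N9, with O5 and O2 beside them. 49% into the stretch of the path in which the bonds change, the electronic energy at B3LYP-D3(BJ)/def2-SVP in the gas phase stands at 35.7 kcal/mol above the minimum at the reactant end of the path; C7-N9 is 1.96 Å long (bond order 0.39), C7-C3 is 1.58 Å long (0.69), N9-O5 is 2.18 Å long (0.10), C1-O2 is 2.28 Å long (0.09).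

The point at 49% of that stretch is not the path's end: its energy stands 81.5 kcal/mol above the minimum at the product end of the path. For the whole step the calculation gives a -45.8 kcal/mol reaction energy in electronic energy between the minima at the two ends of the path at B3LYP-D3(BJ)/def2-SVP in the gas phase.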